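What sits on the atoms that will react? One molecule is `Br[C:5]#[N+:9][O-:4]`, a chain of three atoms: C5 carries the bromine and is triple-bonded to N9, and N9 carries O4. N9 bears the formal positive charge and O4 the formal negative charge. The other molecule is `CCO[C:3]1=[CH:8]C(=O)CCC1`, a six-membered ring. In it C3 carries the ethoxy group, and a double bond joins C3 to C8. C8 carries one hydrogen and stands next to the ring's carbonyl group. Three methylene groups link the carbonyl carbon back to C3.

Which bonds can the two molecules make? The ends of the chain, C5 and O4, can each reach one end of the double bond, and there are two ways to pair them. Path 2, drawn as `Br[C:5]#[N+:9][O-:4].CCO[C:3]1=[CH:8]C(=O)CCC1>>CCO[C@@:3]12CCCC(=O)[C@@H:8]1[C:5](Br)=[N:9][O:4]2`, forms C5-C8 and O4-C3, and it ends in `CCO[C@@]12CCCC(=O)[C@@H]1C(Br)=NO2`. Path 1, drawn as `Br[C:5]#[N+:9][O-:4].CCO[C:3]1=[CH:8]C(=O)CCC1>>CCO[C@@:3]12CCCC(=O)[C@@H:8]1[O:4][N:9]=[C:5]2Br`, forms C5-C3 and O4-C8, and it ends in `CCO[C@@:3]12CCCC(=O)[C@@H:8]1[O:4][N:9]=[C:5]2Br`. On either path two bonds form, C3-C8 drops to a single bond and C5-N9 drops to a double bond. The reacting atoms form a ring of five atoms at the transition state of each path. The bromine stays on C5 and the ethoxy group stays on C3; what differs is which of the two alkene carbons receives the carbon end of the chain.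

Which pairing should carry the lower barrier? The forecaster reasoned that the ethoxy group on C3 would push electron density onto C8. It reasoned that C3 would then be the electrophilic end of the double bond. The forecaster thought that the bromine would make C5 still more electron-poor and that O4 would act as the nucleophilic end of the chain. Path 2 should then be the matched pairing, with C5 meeting C8 and O4 meeting C3. Path 1 would be mismatched on both counts, with the electron-rich oxygen meeting the electron-rich C8. The forecaster argued that path 1 would also suffer from bonding the bromine-bearing C5 to the substituted C3. The forecaster expected that path 2 would have the lower barrier, and it guessed a definite gap between the two.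

Here the level is ωB97M-V/def2-TZVP//B3LYP-D3(BJ)/def2-SVP in the gas phase, energies are told in electronic energy and a barrier is measured from the separated molecules, save where something else is named. For the two barriers in the calculation, the blind forecast that path 2 would have the lower barrier holds: the barrier in electronic energy above the separated molecules at ωB97M-V/def2-TZVP//B3LYP-D3(BJ)/def2-SVP in the gas phase on path 1, 19.4 kcal/mol, is higher than that on path 2, 10.2 kcal/mol. On the width of the gap, the blind forecast of 4.0 kcal/mol for the gap by which path 2 would lie below the other, both barriers taken in electronic energy above the separated molecules at ωB97M-V/def2-TZVP//B3LYP-D3(BJ)/def2-SVP in the gas phase, came out 5.2 kcal/mol too small.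

What stands between the two paths once they are set side by side? The barrier in electronic energy above the separated molecules at ωB97M-V/def2-TZVP//B3LYP-D3(BJ)/def2-SVP in the gas phase of path 1 lies 9.2 kcal/mol above that of path 2. Path 2 is favoured over path 1, of the paths computed.

The bond orders are of Wiberg's kind, in the IAO basis, at B3LYP-D3(BJ)/def2-SVP. How far have the new bonds come at each saddle point? Path 2 comes first. Its optimised structure has 2.24 Å for C5-C8 and 2.50 Å for O4-C3 at the transition state of path 2. C5-C8 has covered 26% of the way to its product bond order, and O4-C3 has covered 16% of the way to its product bond order.

Path 1 is next, with the other pairing of the same atoms. Its saddle point shows 2.16 Å for C5-C3 and 2.28 Å for O4-C8 at the transition state of path 1. C5-C3 has covered 35% of the way to its product bond order, and O4-C8 has covered 26% of the way to its product bond order. Across the pair, the transition state is early in both paths.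

What do the two products come to? Set beside each other, the reaction energy in electronic energy between the separate, relaxed molecules of the two sides at ωB97M-V/def2-TZVP//B3LYP-D3(BJ)/def2-SVP in the gas phase on path 1, -42.8 kcal/mol, is higher than that on path 2, -51.6 kcal/mol.

A second pair of barriers stands beside the first: the barrier in electronic energy above the separated molecules at B3LYP-D3(BJ)/def2-SVP in the gas phase on path 2, 5.0 kcal/mol, is lower than that on path 1, 13.7 kcal/mol.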